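One group is changed, and I pin it down before anything else. In `C=[C:9]=[CH:1][CH:2](N)[OH:8]` the oxygen O8 carries a hydrogen. In `C=[C:9]=[CH:1][CH:2](N)[O:8]C` it carries a methyl group. Everything besides that is the same. O8 is a reacting atom in both: the group sits directly on the atom that gives up one bond and takes on another.

Now the step itself, read off the drawn structures. C2-O8 breaks. C9-O8 forms. C9-C1 drops to a single bond and C1-C2 rises to a double bond. The reacting atoms C9, C1, C2 and O8 make a ring of four atoms at the saddle point. The products are `C=C(O)/C=C\N` and `C=C(/C=C\N)OC`.

What does the group on O8 do to the barrier? How far has each bond to O8 changed at the saddle point? I need an energy convention before I go on: energies are given in electronic energy at B3LYP-D3/TZVP in the gas phase, unless something else is named, and a barrier is counted from the reactant as the data set optimised it on its own. The energies are the RGD1 data set's own, at B3LYP-D3/TZVP; the set assigned each saddle point to its reaction with a trained classifier and reports no path followed from any of them at a DFT level; bond orders and charges are ours, at B3LYP-D3(BJ)/def2-SVP on the data set's geometries. For the barrier the calculation gives a clear statement: from the hydrogen member to the methyl member the barrier in electronic energy at B3LYP-D3/TZVP in the gas phase (above the reactant as the data set optimised it on its own) goes down by 6.7 kcal/mol, from 52.9 kcal/mol to 46.2 kcal/mol.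

Now I look at the two saddle points, and I note that the bond orders are of Wiberg's kind, in the IAO basis, at B3LYP-D3(BJ)/def2-SVP on the data set's geometries. I take the bond that O8 gives up. For C2-O8 the calculation finds that the share of its change in bond order that C2-O8 has made at the transition state of the hydrogen member, 50%, is smaller than that at the transition state of the methyl member, 66%. Then the bond that O8 takes on. For C9-O8 the calculation finds that the share of its change in bond order that C9-O8 has made at the transition state of the hydrogen member, 51%, is larger than that at the transition state of the methyl member, 34%.

Next I set the two bonds against each other inside each member. In the calculation, at the transition state of the hydrogen member, C9-O8 and C2-O8 are about equally far along, and C2-O8 is further along than C9-O8 at the transition state of the methyl member. How evenly do the bonds change? By the calculation, the synchronicity at the transition state of the methyl member, 0.68, is smaller than that at the transition state of the hydrogen member, 0.99. On the average over both bonds, the calculation finds that the mean share of their change in bond order that the two forming and breaking bonds have made at the transition state of the hydrogen member, 51%, and that at the transition state of the methyl member, 50%, are about the same, and the transition state is central in both members.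

Where does each step come out in energy? According to the calculation, the reaction energy in electronic energy at B3LYP-D3/TZVP in the gas phase (between the molecules of the two sides, each as the data set optimised it on its own) for the methyl member, -23.8 kcal/mol, is lower than that for the hydrogen member, -22.2 kcal/mol.

Which of these shares goes along with the barrier in this pair? In this pair the lower barrier in electronic energy at B3LYP-D3/TZVP in the gas phase goes with the larger share of its change in bond order that C2-O8 has made at the transition state.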